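The ring in which the bonds change can be read from the reaction as drawn: `COC(=O)[C:4](C(C)=O)=[N+:1]=[N-:6].C1COC([C:3]#[CH:2])O1>>COC(=O)[C@:4]1(C(C)=O)[N:1]=[N:6][CH:2]=[C:3]1C1OCCO1`.

At the saddle point the reacting atoms form a ring of five atoms: C4, N1, N6, C2 and C3. C4 is the diazo carbon, and it carries the ester group and the acetyl group. N1 is bonded to C4, and N6 is the end nitrogen. C2 is the alkyne carbon with the hydrogen, and C3 carries the ring with two oxygen atoms. Two bonds form, C4-C3 and N6-C2. C4-N1 drops to a single bond, and C3-C2, drawn as a triple bond in the alkyne, is a double bond in the product. The step drawn here, read from left to right, is a 1,3-dipolar cycloaddition of a diazo compound to an alkyne.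

How high is the saddle point, and what energy separates the two ends of the path? The saddle point and the minima on both sides were optimised at B3LYP-D3(BJ)/def2-SVP, and the answer starts from there. The level is B3LYP-D3(BJ)/def2-SVP in the gas phase, the energies are given in electronic energy and a barrier is counted from the complex of the two partners, unless something else is named. For this step the calculation gives a 21.4 kcal/mol barrier in electronic energy above the complex of the two partners at B3LYP-D3(BJ)/def2-SVP in the gas phase. The whole step comes with a -39.3 kcal/mol reaction energy in electronic energy between the minima at the two ends of the path at B3LYP-D3(BJ)/def2-SVP in the gas phase.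

What barrier and what reaction energy belong to M06-2X/def2-TZVP? Single points on those geometries give a 27.2 kcal/mol barrier in electronic energy above the complex of the two partners at M06-2X/def2-TZVP//B3LYP-D3(BJ)/def2-SVP in the gas phase. For the two ends there is a -36.0 kcal/mol reaction energy in electronic energy between the minima at the two ends of the path at M06-2X/def2-TZVP//B3LYP-D3(BJ)/def2-SVP in the gas phase. With B3LYP-D3(BJ)/def2-SVP as the reference, M06-2X/def2-TZVP//B3LYP-D3(BJ)/def2-SVP gives a barrier, counted from the complex of the two partners, that is 5.8 kcal/mol higher, in electronic energy in the gas phase.

The remaining question goes to ωB97X-D/6-311+G(d,p): what barrier and what reaction energy belong to it? Single points on the same geometries give a 26.0 kcal/mol barrier in electronic energy above the complex of the two partners at ωB97X-D/6-311+G(d,p)//B3LYP-D3(BJ)/def2-SVP in the gas phase. The two ends come with a -41.7 kcal/mol reaction energy in electronic energy between the minima at the two ends of the path at ωB97X-D/6-311+G(d,p)//B3LYP-D3(BJ)/def2-SVP in the gas phase. With B3LYP-D3(BJ)/def2-SVP as the reference, ωB97X-D/6-311+G(d,p)//B3LYP-D3(BJ)/def2-SVP gives a barrier, counted from the complex of the two partners, that is 4.6 kcal/mol higher, in electronic energy in the gas phase.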